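Question: for the ring opening of `C[C:8]1=[CH:9][C:6]2(N)C[N:3]12` to `CC1=NCC(N)=C1`, how high is the barrier, and how does the number move when the level of theory is changed on the same set of optimised structures?

One bond has to go. C6-N3 breaks, and no new bond between atoms is made. Written with labels, the step is `C[C:8]1=[CH:9][C:6]2(N)C[N:3]12>>C[C:8]1=[N:3]C[C:6](N)=[CH:9]1`. In the reactant N3 is joined to C6, to C8 and to an unlabelled methylene carbon, and that methylene carbon is joined to C6 as well, so N3 and C6 are shared by two fused rings. C6 carries the amino group, C8 carries the methyl group, and C9 stands between C6 and C8. Around the broken bond the drawn double bonds are moved. C8-C9 drops to a single bond. C6-C9 rises to a double bond. C8-N3 rises to a double bond. The product keeps a single ring of five atoms, made of C8, N3, the methylene carbon, C6 and C9. At the saddle point C6 and N3 form a ring of three atoms with the spectator methylene carbon, while the bonds that change make up the larger ring of N3, C6, C9 and C8.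

The saddle point and the minima on both sides of it were optimised at B3LYP-D3(BJ)/def2-SVP; every other level is a single point on those structures. Two things are open. How high is the climb from the bicyclic minimum? How does each change of level move it?

A convention comes before the energies: what follows is electronic energy at B3LYP-D3(BJ)/def2-SVP in the gas phase wherever nothing else is named, with each barrier counted from the minimum at the reactant end of the path. For the geometry's own level the calculation gives a barrier of 5.4 kcal/mol in electronic energy above the minimum at the reactant end of the path at B3LYP-D3(BJ)/def2-SVP in the gas phase. The accompanying value for the whole step is a reaction energy of -60.9 kcal/mol in electronic energy between the minima at the two ends of the path at B3LYP-D3(BJ)/def2-SVP in the gas phase.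

Next comes the same functional and basis set with the dispersion term left out, where the calculation gives a barrier of 5.5 kcal/mol in electronic energy above the minimum at the reactant end of the path at B3LYP/def2-SVP//B3LYP-D3(BJ)/def2-SVP in the gas phase. Against the starting value, going from B3LYP-D3(BJ)/def2-SVP to B3LYP/def2-SVP//B3LYP-D3(BJ)/def2-SVP, in electronic energy in the gas phase, moves the barrier, counted from the minimum at the reactant end of the path, by 0.1 kcal/mol, which counts as about the same. For the step as a whole this level gives a reaction energy of -60.4 kcal/mol in electronic energy between the minima at the two ends of the path at B3LYP/def2-SVP//B3LYP-D3(BJ)/def2-SVP in the gas phase.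

Then come the two levels with the other basis set. For one of them the calculation gives a barrier of 9.0 kcal/mol in electronic energy above the minimum at the reactant end of the path at M06-2X/def2-TZVP//B3LYP-D3(BJ)/def2-SVP in the gas phase, beside a reaction energy of -55.3 kcal/mol in electronic energy between the minima at the two ends of the path at M06-2X/def2-TZVP//B3LYP-D3(BJ)/def2-SVP in the gas phase. By the calculation, going from B3LYP-D3(BJ)/def2-SVP to M06-2X/def2-TZVP//B3LYP-D3(BJ)/def2-SVP, in electronic energy in the gas phase, raises the barrier, counted from the minimum at the reactant end of the path, by 3.7 kcal/mol.

For the remaining level the calculation gives a barrier of 7.7 kcal/mol in electronic energy above the minimum at the reactant end of the path at ωB97M-V/def2-TZVP//B3LYP-D3(BJ)/def2-SVP in the gas phase, beside a reaction energy of -56.5 kcal/mol in electronic energy between the minima at the two ends of the path at ωB97M-V/def2-TZVP//B3LYP-D3(BJ)/def2-SVP in the gas phase. By the calculation, going from B3LYP-D3(BJ)/def2-SVP to ωB97M-V/def2-TZVP//B3LYP-D3(BJ)/def2-SVP, in electronic energy in the gas phase, raises the barrier, counted from the minimum at the reactant end of the path, by 2.4 kcal/mol.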